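Notes to self on this one, drawing first. On the left, `CCC/[N:6]=[CH:9]/[CH:1]=[CH:4]\[O:5][SiH:8](C)C`: a dimethylsilyl group, two methyl groups and one hydrogen on Si8, sits on O5, and a propyl chain sits on N6, bound through its methylene end. On the right stands `CCC[N:6](/[CH:9]=[CH:1]\[CH:4]=[O:5])[SiH:8](C)C`. The step drawn here, read from left to right, is a 1,5-shift of a silyl group from oxygen to nitrogen. The left molecule is an imine and a silyl enol ether in one chain: N6 is double-bonded to C9, C9 is singly bonded to C1, C1 is double-bonded to C4, and C4 carries O5, five atoms from nitrogen to oxygen. C9, C1 and C4 each carry one hydrogen. N6 has two neighbours here, C9 and the propyl chain; O5 has two as well, C4 and Si8. The right molecule is an aldehyde at one end, with C4 as its carbonyl carbon, and a silylated enamine at the other, with N6 as its nitrogen. Si8 passes from O5 to N6: N6-Si8 is the new bond, and O5-Si8 is lost. N6 now has three neighbours: the propyl chain, C9 and Si8. O5 has C4 as its one neighbour. C4-O5 rises to a double bond, and C1-C4 drops to a single bond. C9-C1 rises to a double bond, and N6-C9 drops to a single bond. The comparison is of electronic energies in the gas phase; each reaction energy is taken between the reactant and the product, each at its lowest located minimum; one set of geometries, optimised at B3LYP-D3(BJ)/def2-SVP, serves both levels. This step's reaction energy is 0.9 kcal/mol at M06-2X/def2-TZVP and -0.5 kcal/mol at ωB97M-V/def2-TZVP, a shift of -1.4 kcal/mol; the reaction energy's sign turns between the two levels. In this class, with 66 steps counted, the same change of level shifts the reaction energy by -1.4 kcal/mol in the median, by -2.1 kcal/mol to -0.7 kcal/mol in eight of ten; among those counted, this step lies inside that span. For a further step in this class, take 1.4 kcal/mol off the value at M06-2X/def2-TZVP, and the result estimates its reaction energy at ωB97M-V/def2-TZVP; the margin is 0.7 kcal/mol, that span's farthest reach from its median; the margin tells how well the one level can stand in for the other in this class, not how accurate either is. On this step 0.9 kcal/mol less 1.4 kcal/mol gives -0.5 kcal/mol, which is the value computed at ωB97M-V/def2-TZVP to the tenth.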